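`C[Si](C)(C)[C:3]([CH:9]=[CH2:7])=[CH2:8].FC[CH:1]=[O:4]`

What is the barrier of this step, and how many correct numbers can stand for it? The bonds to be made are C7-C1 and C8-O4, in `C[Si](C)(C)[C:3]([CH:9]=[CH2:7])=[CH2:8].FC[CH:1]=[O:4]>>C[Si](C)(C)[C:3]1=[CH:9][CH2:7][C@H:1](CF)[O:4][CH2:8]1`. C1-O4 drops to a single bond, C7-C9 drops to a single bond, C3-C8 drops to a single bond, and C9-C3 rises to a double bond. The product is a six-membered ring of C3, C9, C7, C1, O4 and C8, with the trimethylsilyl group on C3 and the fluoromethyl group on C1. At the transition state the reacting atoms form a ring of six atoms, and the arrangement is endo.

The step drawn here, read from left to right, is a hetero-Diels-Alder reaction of a diene with a heterodienophile.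

Three questions stay open. How high does the saddle point lie above the separated molecules? How does that height move with the kind of energy? How does it move with the level of theory and the medium?

Throughout this answer, unless the sentence names something else, read every energy as electronic energy at ωB97M-V/def2-TZVP on geometries from B3LYP-D3(BJ)/def2-SVP in the gas phase and every barrier as measured from the separated molecules. The calculation gives the step a barrier of 20.1 kcal/mol at ωB97M-V/def2-TZVP//B3LYP-D3(BJ)/def2-SVP in the gas phase, in electronic energy, above the separated molecules.

The kinds of energy now come one by one, starting from this bare electronic energy. With zero-point energy in the count, the step has a barrier of 22.5 kcal/mol at ωB97M-V/def2-TZVP//B3LYP-D3(BJ)/def2-SVP in the gas phase, in electronic energy with zero-point energy, above the separated molecules. The enthalpy of activation is the enthalpy of the transition state minus that of the separated molecules. As an enthalpy, the climb comes out as a barrier of 21.4 kcal/mol at ωB97M-V/def2-TZVP//B3LYP-D3(BJ)/def2-SVP in the gas phase, in enthalpy, above the separated molecules. In free energy the step shows a barrier of 35.6 kcal/mol at ωB97M-V/def2-TZVP//B3LYP-D3(BJ)/def2-SVP in the gas phase, in free energy (harmonic, 1 atm), above the separated molecules. The treatment of the low modes gives a barrier of 36.3 kcal/mol at ωB97M-V/def2-TZVP//B3LYP-D3(BJ)/def2-SVP in the gas phase, in free energy (low modes after Grimme, 1 atm), above the separated molecules. The standard state is the last choice of this kind. Harmonic treatment at the other standard state gives a barrier of 33.7 kcal/mol at ωB97M-V/def2-TZVP//B3LYP-D3(BJ)/def2-SVP in the gas phase, in free energy (harmonic, 1 M), above the separated molecules. The low-mode treatment there gives a barrier of 34.5 kcal/mol at ωB97M-V/def2-TZVP//B3LYP-D3(BJ)/def2-SVP in the gas phase, in free energy (low modes after Grimme, 1 M), above the separated molecules.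

The level of theory is the next thing to vary. One set of structures, the saddle point and the minima on both sides as optimised at B3LYP-D3(BJ)/def2-SVP, gives a barrier in electronic energy above the separated molecules in the gas phase of 13.8 kcal/mol at B3LYP-D3(BJ)/def2-SVP, 18.1 kcal/mol at B3LYP-D3(BJ)/def2-TZVP, 11.9 kcal/mol at PBE0-D3(BJ)/def2-SVP, 17.4 kcal/mol at ωB97X-D/def2-SVP and 20.1 kcal/mol at ωB97M-V/def2-TZVP. Against the geometry's own level, going from B3LYP-D3(BJ)/def2-SVP to B3LYP-D3(BJ)/def2-TZVP//B3LYP-D3(BJ)/def2-SVP, in electronic energy in the gas phase, raises the barrier, counted from the separated molecules, by 4.3 kcal/mol. In the same comparison, going from B3LYP-D3(BJ)/def2-SVP to PBE0-D3(BJ)/def2-SVP//B3LYP-D3(BJ)/def2-SVP, in electronic energy in the gas phase, lowers the barrier, counted from the separated molecules, by 1.9 kcal/mol, while going from B3LYP-D3(BJ)/def2-SVP to ωB97X-D/def2-SVP//B3LYP-D3(BJ)/def2-SVP, in electronic energy in the gas phase, raises the barrier, counted from the separated molecules, by 3.6 kcal/mol.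

The medium comes last. Starting with acetonitrile, the barrier, counted from the separated molecules, rises by 1.3 kcal/mol on the way from the gas phase into a conductor-like polarizable continuum model of acetonitrile, at B3LYP-D3(BJ)/def2-SVP, in electronic energy. With the other model of that solvent, the barrier, counted from the separated molecules, moves by 0.8 kcal/mol on the way from the gas phase into the SMD (solvation model based on density) continuum model of acetonitrile, at B3LYP-D3(BJ)/def2-SVP, in electronic energy: the two values count as about the same. For toluene, the barrier, counted from the separated molecules, moves by 0.7 kcal/mol on the way from the gas phase into a conductor-like polarizable continuum model of toluene, at B3LYP-D3(BJ)/def2-SVP, in electronic energy: the two values count as about the same. With its other model, the barrier, counted from the separated molecules, moves by 0.3 kcal/mol on the way from the gas phase into the SMD (solvation model based on density) continuum model of toluene, at B3LYP-D3(BJ)/def2-SVP, in electronic energy: the two values count as about the same.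

Where does the step lead? The path closes with a -23.2 kcal/mol reaction energy at B3LYP-D3(BJ)/def2-SVP in the gas phase, in electronic energy, between the minima at the two ends of the path. It also shows a -24.6 kcal/mol reaction energy at ωB97M-V/def2-TZVP//B3LYP-D3(BJ)/def2-SVP in the gas phase, in electronic energy, between the minima at the two ends of the path.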